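Bonds first, straight off the drawing: `N#Cc1cccc([C@@H:5]2[CH:3]=[CH:1][O:9]2)c1>>N#Cc1cccc(/[CH:5]=[CH:3]/[CH:1]=[O:9])c1`. O9-C5 breaks, and that opens the four-membered ring of C5, C3, C1 and O9. In the same step O9-C1 rises to a double bond, C3-C5 rises to a double bond and C1-C3 drops to a single bond. The cyano-bearing aryl ring on C5 comes through untouched. The step drawn here, read from left to right, is a four-electron ring opening of a 2H-oxete.

The saddle point and the minima on both sides were optimised at B3LYP-D3(BJ)/def2-SVP, and every other level here is a single point on those geometries. When I read a barrier, I want to know what it is a barrier at. So how high is this one at each level, and how far does each number differ from the one at the geometry's own level? The level is B3LYP-D3(BJ)/def2-SVP in the gas phase and the energies are given in electronic energy, unless something else is named; a barrier is counted from the reactant at its lowest located minimum.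

My reference for this step is an 18.0 kcal/mol barrier in electronic energy above the reactant at its lowest located minimum at B3LYP-D3(BJ)/def2-SVP in the gas phase. Three of the other levels share a functional and differ in basis set, while two keep the basis set of the geometry's level and differ in functional. The first of the three gives a 25.6 kcal/mol barrier in electronic energy above the reactant at its lowest located minimum at M06-2X/6-31G(d)//B3LYP-D3(BJ)/def2-SVP in the gas phase. Next comes a 24.5 kcal/mol barrier in electronic energy above the reactant at its lowest located minimum at M06-2X/6-311+G(d,p)//B3LYP-D3(BJ)/def2-SVP in the gas phase. The third of them puts the step at a 24.7 kcal/mol barrier in electronic energy above the reactant at its lowest located minimum at M06-2X/def2-TZVP//B3LYP-D3(BJ)/def2-SVP in the gas phase. On the shared basis set, the calculation has a 21.9 kcal/mol barrier in electronic energy above the reactant at its lowest located minimum at PBE0-D3(BJ)/def2-SVP//B3LYP-D3(BJ)/def2-SVP in the gas phase. The remaining single point gives a 23.6 kcal/mol barrier in electronic energy above the reactant at its lowest located minimum at ωB97X-D/def2-SVP//B3LYP-D3(BJ)/def2-SVP in the gas phase.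

Now the other end of the step: how does `N#Cc1cccc(/C=C/C=O)c1` stand against `N#Cc1cccc([C@@H]2C=CO2)c1`? My reference here is a reaction energy of -33.0 kcal/mol in electronic energy between the separate, relaxed molecules of the two sides at B3LYP-D3(BJ)/def2-SVP in the gas phase. The three basis sets, in the same sequence, start with a reaction energy of -27.3 kcal/mol in electronic energy between the separate, relaxed molecules of the two sides at M06-2X/6-31G(d)//B3LYP-D3(BJ)/def2-SVP in the gas phase. The second of them gives a reaction energy of -28.2 kcal/mol in electronic energy between the separate, relaxed molecules of the two sides at M06-2X/6-311+G(d,p)//B3LYP-D3(BJ)/def2-SVP in the gas phase. The third has a reaction energy of -27.9 kcal/mol in electronic energy between the separate, relaxed molecules of the two sides at M06-2X/def2-TZVP//B3LYP-D3(BJ)/def2-SVP in the gas phase. On the shared basis set, the calculation has a reaction energy of -28.0 kcal/mol in electronic energy between the separate, relaxed molecules of the two sides at PBE0-D3(BJ)/def2-SVP//B3LYP-D3(BJ)/def2-SVP in the gas phase. The remaining single point gives a reaction energy of -27.9 kcal/mol in electronic energy between the separate, relaxed molecules of the two sides at ωB97X-D/def2-SVP//B3LYP-D3(BJ)/def2-SVP in the gas phase.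

Back to the barrier, and to the distance between each single point and my reference, taken in the same sequence. For the first basis set, going from B3LYP-D3(BJ)/def2-SVP to M06-2X/6-31G(d)//B3LYP-D3(BJ)/def2-SVP, in electronic energy in the gas phase, raises the barrier, counted from the reactant at its lowest located minimum, by 7.6 kcal/mol. For the second, going from B3LYP-D3(BJ)/def2-SVP to M06-2X/6-311+G(d,p)//B3LYP-D3(BJ)/def2-SVP, in electronic energy in the gas phase, raises the barrier, counted from the reactant at its lowest located minimum, by 6.5 kcal/mol. For the third, going from B3LYP-D3(BJ)/def2-SVP to M06-2X/def2-TZVP//B3LYP-D3(BJ)/def2-SVP, in electronic energy in the gas phase, raises the barrier, counted from the reactant at its lowest located minimum, by 6.8 kcal/mol. Turning to the shared basis set, going from B3LYP-D3(BJ)/def2-SVP to PBE0-D3(BJ)/def2-SVP//B3LYP-D3(BJ)/def2-SVP, in electronic energy in the gas phase, raises the barrier, counted from the reactant at its lowest located minimum, by 3.9 kcal/mol. And for the remaining single point, going from B3LYP-D3(BJ)/def2-SVP to ωB97X-D/def2-SVP//B3LYP-D3(BJ)/def2-SVP, in electronic energy in the gas phase, raises the barrier, counted from the reactant at its lowest located minimum, by 5.6 kcal/mol.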